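`C[S:5]CCCC#N.FC(F)(F)[C:1](=[O:7])[O:2][OH:9]`

S5 carries a methyl group on one side and, on the other, a chain of three methylene groups that ends in a cyano group. C1 carries a trifluoromethyl group, is double-bonded to O7 and is joined by a single bond to O2. O2 is bonded to O9, and O9 bears H9. Drawn in full, the step is `C[S:5]CCCC#N.FC(F)(F)[C:1](=[O:7])[O:2][OH:9]>>C[S@:5](CCCC#N)=[O:9].FC(F)(F)[C:1]([OH:7])=[O:2]`.

The step drawn here, read from left to right, is an oxidation of a sulfide or thiophene at sulfur by a peracid.

The barrier is computed for the neutral sulfide and the neutral peracid in the gas phase, so it gives no rate, and this step alone does not show how a sulfide compares with its sulfoxide.

Two bonds form, S5-O9 and H9-O7, and two break, O9-H9 and O9-O2. As drawn, O2-C1 rises to a double bond and C1-O7 drops to a single bond.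

The forecaster reasoned that the trifluoromethyl group would pull electron density hard from C1 and make O9 strongly electrophilic. It thought that the same group would make the peroxide bond easy to break. The cyano group would withdraw only weakly through the chain, and S5 should remain a good nucleophile. The forecaster judged that the barrier should be low.

The forecaster expected the sulfur attack and the stretching of O9-O2 to come first, with H9 still bound to O9 at the saddle point. The proton shift should complete after the saddle point. The forecaster reasoned that a strongly exothermic step with a low barrier should pass through an early transition state. The forecaster concluded that the path would run in two stages, first oxygen transfer and then the proton shift.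

What follows is electronic energy at B3LYP-D3(BJ)/def2-SVP in the gas phase, with each barrier counted from the complex of the two partners, wherever nothing else is named. Charges are IAO charges and bond orders are Wiberg bond orders in the IAO basis.

Where does the transition state lie? The transition state lies at 24% of the stretch of the path in which the bonds change. The atoms to watch there are S5, O9 and H9: at 24% of the stretch of the path in which the bonds change, the electronic energy at B3LYP-D3(BJ)/def2-SVP in the gas phase is 8.1 kcal/mol above the complex of the two partners, with S5-O9 at 2.28 Å (bond order 0.35), H9-O7 at 1.83 Å (0.09), O9-H9 at 0.99 Å (0.77), O9-O2 at 1.73 Å (0.60). At the transition state, O9-O2 is further along than H9-O7. On the place of the saddle point, the blind forecast that the transition state would be early holds: early or late is judged here by the bond orders: on average the four forming and breaking bonds have come 18% of their way at the transition state (early under 40%, late over 60%), which makes it early; the place on the way, in per cent of the stretch, is a second measure.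

How high is the barrier? The calculation gives a barrier of 14.4 kcal/mol at ωB97M-V/def2-TZVP//B3LYP-D3(BJ)/def2-SVP in the gas phase, in electronic energy, above the complex of the two partners. On the path itself, the climb comes out as a barrier of 8.1 kcal/mol at B3LYP-D3(BJ)/def2-SVP in the gas phase, in electronic energy, above the complex of the two partners. The blind forecast of 9.0 kcal/mol for the barrier in electronic energy above the complex of the two partners at B3LYP-D3(BJ)/def2-SVP in the gas phase proved 0.9 kcal/mol too high, which counts as a hit.

Do the bonds change together or one after the other? The blind forecast that S5-O9 would change before H9-O7 along the path holds: along the path H9-O7 lags behind S5-O9. For the peroxide bond, along the path O9-O2 changes before O9-H9. Along the path H9-O7 and O9-H9 change together. O9-O2 has made half of its change by 33% of the stretch of the path in which the bonds change, and H9-O7 has made half of its change by 90% of that stretch. The blind forecast that the path would run in two stages does not hold: the path has a single stage.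

H9 is the atom to look at now, between O9 and O7: at 99% of the stretch of the path in which the bonds change, the electronic energy at B3LYP-D3(BJ)/def2-SVP in the gas phase is 20.5 kcal/mol below the complex of the two partners, with S5-O9 at 1.59 Å (bond order 1.06), H9-O7 at 1.19 Å (0.55), O9-H9 at 1.41 Å (0.30), O9-O2 at 2.38 Å (0.02).

The path goes on beyond the point at 99% of that stretch: the energy there is still 29.7 kcal/mol above the minimum at the product end of the path. The whole step carries a -50.2 kcal/mol reaction energy at B3LYP-D3(BJ)/def2-SVP in the gas phase, in electronic energy, between the minima at the two ends of the path. The def2-SVP basis is too small for the bonds of oxidised sulfur. With the geometries unchanged, a better level, ωB97M-V/def2-TZVP, gives this step a reaction energy of -58.8 kcal/mol.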